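`N#C[C:8]1(C#N)[CH2:5][N:3]1c1cccnc1`

Two cyano groups sit on C8, a pyridine ring sits on N3, and C5 carries two hydrogens in the step drawn as `N#C[C:8]1(C#N)[CH2:5][N:3]1c1cccnc1>>N#C[C-:8](C#N)[N+:3](c1cccnc1)=[CH2:5]`. The step drawn here, read from left to right, is a ring opening of an aziridine to an azomethine ylide. The reactant is a neutral molecule with a three-membered ring made of C8, C5 and N3. C8 is a quaternary carbon: its four bonds run to C5, to N3 and to the two cyano carbons, and it holds no hydrogen. N3 has three bonds, to C8, to C5 and to a carbon of the pyridine ring, and it holds no hydrogen either. The pyridine ring is attached through the carbon next but one to its own nitrogen; that nitrogen lies outside the three-membered ring and has no bond to any labelled atom. C5 is the methylene corner of the ring. One bond breaks in this step: C8-C5 breaks, and the ring is open. N3-C5 rises to a double bond. The single bond between the ring nitrogen and the carbon that bears the cyano groups stands on both sides of the arrow, and the pyridine ring and both cyano groups are drawn unchanged. Reactant and product are isomers, one molecule on each side. New in the product are the double bond N3-C5, a formal positive charge on N3 and a formal negative charge on C8, which still bears its two cyano groups, while C5 is a methylene end. Gas phase, electronic energies, barriers from the reactant at its lowest located minimum; the geometries come from B3LYP-D3(BJ)/def2-SVP. 25.0 kcal/mol at B3LYP-D3(BJ)/def2-SVP, 33.1 kcal/mol at ωB97M-V/def2-TZVP: this step's barrier moves by +8.1 kcal/mol between the two. Eight of ten of the 57 steps of its class computed alike show a move between +7.3 kcal/mol and +8.3 kcal/mol, with a median of +8.1 kcal/mol: this step lies inside that span. Add the class's median to a barrier at B3LYP-D3(BJ)/def2-SVP: in eight of ten or more of these steps the sum lay within 0.8 kcal/mol of the barrier at ωB97M-V/def2-TZVP; on a next step of the class allow for as much. Held against this step: the sum, 33.1 kcal/mol, lies 0.0 kcal/mol from the barrier at ωB97M-V/def2-TZVP, 33.1 kcal/mol: inside the allowance.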